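The bonds to make and break, labels as in `CC[C@H:2]([CH:3]=[CH2:8])[N+:6](C)(C)[O-:9]>>CC/[CH:2]=[CH:3]\[CH2:8][O:9][N:6](C)C`: C8-O9 forms and C2-N6 breaks. The drawing changes around them as well. C3-C2 rises to a double bond and C8-C3 drops to a single bond, so the alkene moves one position along the three-carbon chain. C2 starts out bonded to N6, C3, a hydrogen and the ethyl group, and it ends as an alkene carbon that still carries the ethyl group. C8 is the terminal alkene carbon in the reactant and a methylene carbon bonded to O9 in the product. N6 starts with two methyl groups and O9 attached, with a formal plus charge on N6 and a formal minus on O9. In the product N6 still has both methyl groups and O9, and the formal charges are gone. O9 now sits between N6 and C8.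

The step drawn here, read from left to right, is a [2,3]-Meisenheimer rearrangement of an allylic amine oxide.

The saddle point and the minima on both sides were optimised at B3LYP-D3(BJ)/def2-SVP. Every other level in these notes is a single point on those structures. Open questions: how high is the barrier at the geometry's own level? How far does that number differ at each of the other levels? And what happens to the reaction energy from level to level?

For the energies, here the level is B3LYP-D3(BJ)/def2-SVP in the gas phase, energies are told in electronic energy and a barrier is measured from the reactant at its lowest located minimum, save where something else is named. Shifts go down first, then the barriers, in one order of levels. With the basis set kept, from B3LYP-D3(BJ)/def2-SVP to B3LYP/def2-SVP//B3LYP-D3(BJ)/def2-SVP the barrier, counted from the reactant at its lowest located minimum, moves by 0.2 kcal/mol: the two values count as about the same; both barriers are in electronic energy in the gas phase. With the functional kept and the basis set changed, from B3LYP-D3(BJ)/def2-SVP to B3LYP-D3(BJ)/def2-TZVP//B3LYP-D3(BJ)/def2-SVP the barrier, counted from the reactant at its lowest located minimum, rises by 2.6 kcal/mol; both barriers are in electronic energy in the gas phase. With both changed, from B3LYP-D3(BJ)/def2-SVP to ωB97X-D/def2-TZVP//B3LYP-D3(BJ)/def2-SVP the barrier, counted from the reactant at its lowest located minimum, rises by 9.4 kcal/mol; both barriers are in electronic energy in the gas phase.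

Now the barriers themselves. The geometry's own level gives the step a 13.7 kcal/mol barrier above the reactant at its lowest located minimum, in electronic energy at B3LYP-D3(BJ)/def2-SVP in the gas phase. The single point with the same basis set gives a 13.9 kcal/mol barrier above the reactant at its lowest located minimum, in electronic energy at B3LYP/def2-SVP//B3LYP-D3(BJ)/def2-SVP in the gas phase. Next in the order comes a 16.3 kcal/mol barrier above the reactant at its lowest located minimum, in electronic energy at B3LYP-D3(BJ)/def2-TZVP//B3LYP-D3(BJ)/def2-SVP in the gas phase. The last single point gives a 23.1 kcal/mol barrier above the reactant at its lowest located minimum, in electronic energy at ωB97X-D/def2-TZVP//B3LYP-D3(BJ)/def2-SVP in the gas phase.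

Then the product end of the path, in the same order of levels. The geometry's own level gives a reaction energy that comes to -15.9 kcal/mol between the reactant and the product, each at its lowest located minimum, in electronic energy at B3LYP-D3(BJ)/def2-SVP in the gas phase. The single point with the same basis set has a reaction energy that comes to -19.3 kcal/mol between the reactant and the product, each at its lowest located minimum, in electronic energy at B3LYP/def2-SVP//B3LYP-D3(BJ)/def2-SVP in the gas phase. Next comes a reaction energy that comes to -12.0 kcal/mol between the reactant and the product, each at its lowest located minimum, in electronic energy at B3LYP-D3(BJ)/def2-TZVP//B3LYP-D3(BJ)/def2-SVP in the gas phase. The last entry in my notes is a reaction energy that comes to -12.2 kcal/mol between the reactant and the product, each at its lowest located minimum, in electronic energy at ωB97X-D/def2-TZVP//B3LYP-D3(BJ)/def2-SVP in the gas phase.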